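In `Cl[C:6]#[N+:2][O-:3].O=C1CCC[CH:7]=[C:9]1F>>O=C1CCC[C@H:7]2[O:3][N:2]=[C:6](Cl)[C@@:9]12F`, a chlorine atom sits on C6, the carbon end of the nitrile oxide, and the chain runs on through N2 to O3 at the other end. As drawn, C6 is joined to N2 by a triple bond, N2 carries a formal positive charge, and O3 carries a formal negative charge. The second partner is a cyclohexenone, a ring of six carbon atoms that holds a ketone group and one carbon-carbon double bond, C9-C7. C9 bears a fluorine atom and no hydrogen, and it is joined directly to the carbonyl carbon. C7 bears one hydrogen atom, and three methylene groups link it back to the carbonyl carbon. The double bond and the ketone group are therefore conjugated as drawn, with C9 between C7 and the carbonyl carbon.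

The product shows how the two partners are joined. C6 is bonded to C9, so the carbon bearing chlorine stands next to the carbon bearing fluorine. O3 is bonded to C7, so the oxygen stands on the carbon that keeps its hydrogen. Two bonds form, C6-C9 and O3-C7. In the same step, C6-N2 drops to a double bond and C9-C7 drops to a single bond. At the saddle point the reacting atoms C6, N2, O3, C7 and C9 form a ring of five atoms. In the product as drawn, no atom carries a formal charge, and N2 and O3 remain joined by a single bond. C6 keeps its chlorine, C9 keeps its fluorine, and the ketone group stands unchanged beside C9. C7 and C9 are both stereocentres in the product as drawn, and they are the two atoms shared by the old ring and the new one.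

Energies are electronic, at B3LYP-D3(BJ)/def2-SVP; the barrier is counted from the complex of the two partners; each number in a solvent rests on single points at the gas-phase geometries and is set against the gas phase; 0.5 kcal/mol or less counts as about the same. For this step the calculation gives a barrier of 12.7 kcal/mol in the gas phase. With the conductor-like model, acetonitrile lowers the barrier by 0.3 kcal/mol; toluene lowers it by 0.1 kcal/mol: both count as about the same as in the gas phase. With SMD, acetonitrile lowers the barrier by 0.8 kcal/mol; toluene lowers it by 0.1 kcal/mol: the second counts as about the same as in the gas phase. The conductor-like model and SMD lie within 0.5 kcal/mol of each other in the barrier, for each solvent. The charges are IAO charges. The labelled atoms are C6, N2 and O3 of the nitrile oxide and C7 and C9 of the ring double bond; at them C6-C9 and O3-C7 form, C6-N2 drops to a double bond and C9-C7 drops to a single bond. At the transition state the labelled atoms bear 0.23 e less charge, signs aside, than at the reactant end of the path. In every 100 steps computed alike whose labelled atoms bear over 0.10 e less charge, signs aside, at the transition state, acetonitrile in the conductor-like model lowers the barrier in 31, raises it in 31 and leaves it about the same in 38: this step belongs to the 38 with about the same barrier; in SMD acetonitrile lowers this step's barrier.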